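A: Take the groups around the reacting atoms in `c1(/C=N/NC(c2ccncc2)=O)cc(OC)c([c:5]c1OC[CH:4]=[CH2:6])O>>Oc1c(cc(/C=N/NC(c2ccncc2)=O)c2OC[CH:4][CH2:6][c:5]12)OC`. C5 is the radical carbon of the aryl ring. One of its ring neighbours carries a hydroxy group, and the other carries the allyloxy oxygen.

B: And the alkene?

A: C6 is its methylene end. C4 is the inner carbon, bonded through another methylene to that same oxygen.

B: Which bonds have to change in the drawing?

A: C6-C5 forms, and C6-C4 drops to a single bond. In the product, C4 carries the radical centre, and the allyl chain belongs to a new ring.

B: Is there a name for this step?

A: In kind, the step is an attack of an aryl radical on an allyl group that makes a six-membered ring.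

B: What does the alkene bond measure in the reactant?

A: The computation gives C6-C4 of length 1.32 Å at the path's reactant end.

B: And at the saddle point, how far apart are C6 and C5, and what has become of the alkene bond?

A: The optimised structure shows C6-C5 measuring 2.34 Å at the saddle point, beside C6-C4 of length 1.34 Å at the saddle.

B: What do those two bonds look like in the product?

A: They come out as C6-C5 measuring 1.51 Å in the path's last minimum and C6-C4 measuring 1.48 Å at the path's product end.

B: How high is the climb to that transition state?

A: For the energies, the measure is gas-phase electronic energy, from the reactant-side minimum. Both geometries and energies rest on a neural network potential, OrbMol v2. The ring closure has a barrier of 6.4 kcal/mol. The path began from a single starting conformer.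

B: And where does the step finish in energy?

A: The step comes with a -41.5 kcal/mol reaction energy, from one end of the path to the other. The potential imitates ωB97M-V with def2-TZVPD.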